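`C#[C:4][CH2:2][NH2:7].CC(C)[C:1](C)=[O:3]`

Six atoms make up the ring in which the bonds change at the saddle point: C1, C4, C2, N7, H7 and O3. The two molecules that bring them are the amine `C#[C:4][CH2:2][NH2:7]` and the ketone `CC(C)[C:1](C)=[O:3]`. In the amine, C4 is the inner carbon of the alkyne, C2 the methylene carbon next to it, and N7 the nitrogen that carries H7. In the ketone, C1 is the carbonyl carbon, which bears a methyl and an isopropyl group, and O3 is its oxygen.

Going round the ring, the changes can be read off the drawn structures. C1-C4 forms, and the ethynyl group then sits on the former carbonyl carbon. C2-C4 breaks, and the methylene carbon is cut off from the alkyne. N7-H7 breaks and O3-H7 forms, which moves the hydrogen from nitrogen to oxygen. C2-N7 rises to a double bond, and C1-O3 drops to a single bond. What leaves the ring is the imine `C=N` and the tertiary alcohol `C#CC(C)(O)C(C)C`.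

The saddle point and the minima on both sides were optimised at B3LYP-D3(BJ)/def2-SVP; each of the other levels is a single point on those structures. As a convention, what follows is electronic energy at B3LYP-D3(BJ)/def2-SVP in the gas phase wherever nothing else is named, with each barrier counted from the separated molecules. Two questions are open. How high is the barrier of this step at the geometry's own level? By how much does the number differ when the same structures are evaluated at another level?

The shifts are told before the barriers. One part of the geometry's own level can be separated out: at B3LYP-D3(BJ)/def2-SVP, in electronic energy, the D3(BJ) dispersion term lowers the barrier, counted from the separated molecules, by 8.1 kcal/mol. For the change of level, going from B3LYP-D3(BJ)/def2-SVP to M06-2X/def2-TZVP//B3LYP-D3(BJ)/def2-SVP, in electronic energy in the gas phase, raises the barrier, counted from the separated molecules, by 8.9 kcal/mol. In the remaining case, going from B3LYP-D3(BJ)/def2-SVP to ωB97M-V/def2-TZVP//B3LYP-D3(BJ)/def2-SVP, in electronic energy in the gas phase, raises the barrier, counted from the separated molecules, by 10.2 kcal/mol.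

Now the barriers themselves. The optimisation level yields a 44.5 kcal/mol barrier in electronic energy above the separated molecules at B3LYP-D3(BJ)/def2-SVP in the gas phase. With the dispersion term left out, the calculation finds a 52.6 kcal/mol barrier in electronic energy above the separated molecules at B3LYP/def2-SVP//B3LYP-D3(BJ)/def2-SVP in the gas phase. The next single point has a 53.4 kcal/mol barrier in electronic energy above the separated molecules at M06-2X/def2-TZVP//B3LYP-D3(BJ)/def2-SVP in the gas phase. The fourth value is a 54.7 kcal/mol barrier in electronic energy above the separated molecules at ωB97M-V/def2-TZVP//B3LYP-D3(BJ)/def2-SVP in the gas phase.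

What separates the two sides of the step in energy? The optimised molecules show a reaction energy of 15.7 kcal/mol in electronic energy between the separate, relaxed molecules of the two sides at B3LYP-D3(BJ)/def2-SVP in the gas phase. Leaving out the dispersion term results in a reaction energy of 18.2 kcal/mol in electronic energy between the separate, relaxed molecules of the two sides at B3LYP/def2-SVP//B3LYP-D3(BJ)/def2-SVP in the gas phase. Then comes a reaction energy of 13.8 kcal/mol in electronic energy between the separate, relaxed molecules of the two sides at M06-2X/def2-TZVP//B3LYP-D3(BJ)/def2-SVP in the gas phase. The remaining single point has a reaction energy of 14.1 kcal/mol in electronic energy between the separate, relaxed molecules of the two sides at ωB97M-V/def2-TZVP//B3LYP-D3(BJ)/def2-SVP in the gas phase.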